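`Clc1ccc(-c2cn[c:8]([N:6]=[N+:7]=[N-:1])[n:2]c2)cc1`

On C8 of a pyrimidine ring sits an azide group, attached through N6 and running on through N7 to the terminal atom N1. C8 has two ring nitrogens as neighbours: one is labelled N2, and the other carries no label and takes no part in the bond changes. As drawn, N2 bears no substituent, and its two ring neighbours are C8 and a ring carbon that carries hydrogen. The ring carbon opposite C8 bears a chlorophenyl group, with the chlorine para to the link between the two rings. The two remaining ring carbons of the pyrimidine carry hydrogen. The reaction as drawn is `Clc1ccc(-c2cn[c:8]([N:6]=[N+:7]=[N-:1])[n:2]c2)cc1>>Clc1ccc(-c2cn[c:8]3[n:6][n:7][n:1][n:2]3c2)cc1`. The step drawn here, read from left to right, is an azide-tetrazole ring closure.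

One molecule goes in and one comes out, and no atom joins or leaves. The terminal nitrogen of the azide group, N1, becomes bonded to the ring nitrogen N2, so N2-N1 forms. This is the one new bond of the step as drawn, and no bond breaks. C8-N6, a single bond as drawn in the reactant, gains double-bond character and becomes a bond of the new ring. N7-N1 also changes in the calculated bond order, and it remains a bond between two neighbouring ring atoms in the product. The reactant is drawn with a formal positive charge on N7 and a formal negative charge on N1, and the product is drawn with formal charges on neither atom. The product as drawn holds a five-membered ring fused to a six-membered ring. The five-membered ring contains four nitrogens and one carbon. Its members run from C8 through N6, N7 and N1 to N2 and back to C8, and C8 and N2 are the two atoms it shares with the pyrimidine ring. N2 now has three bonded neighbours: C8, N1 and the ring carbon that carries hydrogen. The chlorophenyl group keeps its place on the ring carbon opposite C8.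

A bond's progress is the share made of its change in Wiberg bond order from end to end of the path; the energies, electronic, in the gas phase, at B3LYP-D3(BJ)/def2-SVP, count from the minimum at the reactant end of the path. The step has a barrier of 25.0 kcal/mol and a reaction energy of +6.4 kcal/mol. At the saddle point N2-N1 measures 1.93 Å (bond order 0.48). The forming bond has come 39% of its way at the saddle point; the 382 steps of its class computed alike show a median of 36%, eight of ten between 23% and 39%: this step lies at the upper edge of that span, within a point of its end. These steps split at their median reaction energy, +0.9 kcal/mol: the half with the lower reaction energies has its saddle points at a median of 25%, the other half at 38%: in this class the bonds have come less far at the saddle points of the steps with the lower reaction energies; this step is of the half with the higher reaction energies. Three classes, computed alike and ordered by their median reaction energies, each with that median and, behind it, the median of how far the bonds have come at its saddle points: a 1,3-dipolar cycloaddition of an azomethine ylide to an alkyne, 123 steps: -67.2 kcal/mol, 21%; a [3,3]-sigmatropic rearrangement of an allylic cyanate or thiocyanate to an isocyanate or isothiocyanate, 162 steps: -29.8 kcal/mol, 38%; this step's class, 382 steps: +0.9 kcal/mol, 36%. On a next step of this step's class allow for 13 points to either side of the class's median: eight of ten or more of its steps lie within that; less far the lower that next step's reaction energy. At the more reliable ωB97M-V/def2-TZVP the median reaction energy for this step's class would be about -5 kcal/mol in place of +0.9 kcal/mol, so over half of the steps counted for it are downhill, not uphill.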